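Look at the reaction as drawn, everyone: `c1ccc(F)nc1N1CC(NC(c2cc3c([n:2]nc(C)c3C)cc2)=O)C1.[CH3:7][Br:9]>>O=C(c1ccc2c(c1)c(c(n[n+:2]2[CH3:7])C)C)NC1CN(c2nc(F)ccc2)C1.[Br-:9]`

What sits on the reacting atoms? Take C7 and you find a methyl carbon: three hydrogens and the bromine Br9. Take N2 and you find a nitrogen in a six-membered ring, fused to a benzene ring. Its two neighbours are the second ring nitrogen and a fusion carbon. What about the other groups? The two ring methyl groups stand on the two remaining non-fusion carbons of that ring, and neither of these carbons is bonded to N2. The amide side chain, with its four-membered nitrogen ring and its fluoropyridine, stands on the benzene ring.

What has to change? Two bonds: N2-C7 forms and C7-Br9 breaks. In the product, N2 carries a formal positive charge and the bromine is a bromide anion.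

The drawing shows an SN2 attack on an alkyl halide by a pyridine-type ring nitrogen.

You now have four questions to ask. How long are those two bonds at the saddle point? How far has each one changed there? Which partner gives up electrons? How high is the barrier?

Take the lengths. In the reactant you have C7-Br9 at 1.94 Å at the path's reactant end. The saddle point shows an N2-C7 distance of 1.89 Å and C7-Br9 at 2.50 Å at the saddle point. On the other side, the product has N2-C7 of length 1.46 Å at the product end of the path.

And how far has each bond changed? For this, GFN2-xTB supplied both the charges and the Wiberg bond orders. The calculation finds N2-C7 with a bond order of 0.48 in the transition structure and C7-Br9 with a bond order of 0.43.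

Which partner gives? In the computed structure, the substrate has given up charge at the transition state, and the bromomethane has taken up charge at the transition state.

Now the energy. For this, energies are gas-phase electronic energy, measured from the separate molecules, save where noted. The origin of both energies and geometries is the neural network potential OrbMol v2. How high is it, then? For this step you get a 26.2 kcal/mol barrier. The barrier rests on one initial conformer. The potential mimics ωB97M-V with def2-TZVPD.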